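Which bonds change in the step below, how high is its barrier, and what margin belongs on a further step of its class? In the drawing `CC(C)[CH2:2][C@@H:5](C)[N+:3](C)(C)[O-:1]>>CC(C)/[CH:2]=[CH:5]\C.C[N:3](C)[OH:1]`, N3 carries a formal positive charge, two methyl groups and O1, and O1 carries a formal negative charge. As drawn, from left to right, this step is a Cope elimination. The reactant is an amine oxide. N3 is joined to C5, a stereocentre that also bears a methyl group and one hydrogen. The neighbouring atom C2 is a methylene carbon bearing H2, a second hydrogen and an isopropyl group. The H2-C2 bond breaks, H2 passes to O1, and the new H2-O1 bond forms. The C5-N3 bond breaks in the same step, and C2-C5 rises to a double bond. Two products result. One is an alkene whose methyl group on C5 and isopropyl group on C2 stand cis across the double bond. The other is a neutral hydroxylamine, in which N3 bears two methyl groups and O1 bears the former H2. Every structure stays as optimised in the gas phase; a solvent model changes the energy alone; barriers are told in electronic energy, at B3LYP-D3(BJ)/def2-SVP; as its zero a barrier has the reactant at its lowest located minimum. The barrier of this step is 17.9 kcal/mol in the gas phase, 23.3 kcal/mol in a conductor-like polarizable continuum model of acetonitrile: the change of medium shifts the barrier by +5.4 kcal/mol. Taking the 73 counted steps of the class together, a median shift of +4.5 kcal/mol is found, and a span of +2.5 kcal/mol to +5.5 kcal/mol for eight of ten; this step is one of the counted; it lies within that span. With a further step of the class in view, to get the barrier in the conductor-like model of acetonitrile, add 4.5 kcal/mol to the one in the gas phase; the margin on that is 2.0 kcal/mol (so far does the span reach from its median); the margin takes up the spread of the shift: how near a continuum model comes to a real solvent is another matter. Taking this step as the case, 17.9 kcal/mol plus 4.5 kcal/mol is 22.4 kcal/mol, beside 23.3 kcal/mol computed in the conductor-like model of acetonitrile, a distance of 0.9 kcal/mol, inside the margin; the barrier in the gas phase, left as it is, lies 5.4 kcal/mol from the value computed in the conductor-like model of acetonitrile. B3LYP-D3(BJ)/def2-SVP puts this step's gas-phase barrier too low: on the same geometries ωB97M-V/def2-TZVP gives 28.0 kcal/mol.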